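A: The forecaster had the drawn structures and the two bonds that change. It had no number from the calculation.

B: Show me the step.

A: Here it is: `c1(Cl)c(OC(=O)C)c(C#N)c2c([c:7]1[Cl:3])oc(C(=O)C=C(C)C)c2N.C[S-:1]>>c1(c2c(oc(c2N)C(C=C(C)C)=O)[c:7](c(Cl)c1OC(C)=O)[S:1]C)C#N.[Cl-:3]`.

B: What class does it belong to?

A: In kind, the step is an attack by an anionic nucleophile at an aromatic carbon that bears a halogen.

B: Which atoms matter?

A: C7 carries Cl3, and the neighbouring ring carbon carries the second chlorine. S1 is the anionic sulfur of the methanethiolate. C7-S1 forms and C7-Cl3 breaks.

B: What did the forecaster make of the ring?

A: The forecaster reasoned that C7 sits para to the cyano-bearing carbon. It expected charge from the attack to flow onto that carbon and into the cyano group. It thought the second chlorine and the acetoxy group would add some inductive help.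

B: And the amino group?

A: The forecaster judged that the adjacent acyl group would absorb much of its donation, and that the net deactivation would stay modest.

B: Did it allow for an intermediate?

A: It expected a shallow addition intermediate or none at all, with a single, nearly concerted transition state. It mistook methanethiolate, a soft but strong nucleophile, for a fairly weak one, and thought chloride a good leaving group. The forecaster judged the barrier from two things: the one strong acceptor on the ring, and the ion-dipole contact that the partners would give up.

B: What shape did it give the transition state?

A: It expected the sulfur to be substantially bonded to C7, clearly within bonding range. It also expected C7-Cl3 to be stretched beyond its normal length, since the ring carbon should pyramidalise as the chlorine begins to depart.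

B: Now the calculation.

A: Behind the coordinates and energies stands a neural network potential, OrbMol v2. The scale is gas-phase electronic energy, from the complex of the two partners, if nothing else is said.

B: How high is the step?

A: The calculation finds a 1.4 kcal/mol barrier. The blind forecast of 14.0 kcal/mol for the barrier lay 12.6 kcal/mol too high. The path was traced from one initial conformer.

B: And the products against the reactants?

A: The step carries a reaction energy that comes to -27.8 kcal/mol between the path's two minima, where the products lie together as one complex.

B: Now the bonds.

A: GFN2-xTB yielded the Wiberg bond orders and the charges. The optimised structure shows a C7-S1 bond order of 0.20 in the transition structure, next to a C7-Cl3 bond order of 0.99.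

B: What are the distances to sulfur?

A: The computed product has a C7-S1 length of 1.77 Å at the end of the path, and beside it stands C7-S1 measuring 2.74 Å at the saddle point. The guess of 2.20 Å for C7-S1 was 0.54 Å too short.

B: And the bond to chlorine?

A: The computed reactant has C7-Cl3 measuring 1.71 Å at the reactant end of the path, and beside it stands C7-Cl3 measuring 1.72 Å at the saddle point. The forecast of 1.95 Å for C7-Cl3 was 0.23 Å too long. The potential aims to copy ωB97M-V with def2-TZVPD. To agree with DFT on steps of this kind, the energy of the saddle point was lowered by three tenths of a kcal/mol.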